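What has to happen to the bonds in this step, `Clc1cccc([C:6]2=[CH:8][C@H:9]3[CH:7]=[CH:5][C@@H:4]2[CH2:2][CH2:11]3)c1>>Clc1cccc(-[c:6]2[cH:8][cH:9][cH:7][cH:5][cH:4]2)c1.[CH2:2]=[CH2:11]`?

Two bonds have to break, C9-C11 and C4-C2. As drawn, from left to right, this step is a retro-Diels-Alder loss of an alkene from a bicyclooctadiene to an arene.

The left side holds one molecule. Its skeleton has two bridgehead carbons, C4 and C9, linked by three bridges of two carbons each: C2 and C11 in the saturated bridge, C5 and C7 in one unsaturated bridge, C6 and C8 in the other. C6 carries a phenyl ring with a chlorine meta to the point of attachment, while C8, C5 and C7 each carry one hydrogen. Each bridgehead also carries one hydrogen. C4 is bonded to the aryl-bearing C6, whereas the unsaturated neighbours of C9, namely C8 and C7, both bear hydrogen. C2 and C11 are methylene carbons.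

The right side holds two molecules. One is ethene, built from C2 and C11, and C2-C11 rises to a double bond. The other is a biaryl, in which C6, C8, C9, C7, C5 and C4 make up a benzene ring joined through C6 to the chlorophenyl ring. C9-C8, C9-C7, C6-C4 and C4-C5, drawn single on the left, gain double-bond character in that ring. C8-C6 and C5-C7, drawn double on the left, are ring bonds of the arene on the right.

Each reaction energy is taken between the separate, relaxed molecules of the two sides; the comparison is of electronic energies in the gas phase; the two levels differ in how the energy is computed, not in the structures: the geometries are those of B3LYP-D3(BJ)/def2-SVP. At B3LYP-D3(BJ)/def2-SVP this step's reaction energy is -1.8 kcal/mol; at B3LYP-D3(BJ)/def2-TZVP it is -8.0 kcal/mol; that is a shift of -6.2 kcal/mol. Over 149 counted steps of this class, the shift has a median of -6.1 kcal/mol, eight of ten from -6.6 kcal/mol to -5.8 kcal/mol; among those counted, this step lies inside that span. With a further step of this class in hand, take 6.1 kcal/mol off its reaction energy at B3LYP-D3(BJ)/def2-SVP to estimate the one at B3LYP-D3(BJ)/def2-TZVP, usually to within 0.5 kcal/mol (how far that span reaches from its median); it is the shift's spread that the margin measures: how near either level comes to the true value is another matter. This step by the rule: -1.8 kcal/mol less 6.1 kcal/mol comes to -7.9 kcal/mol, where B3LYP-D3(BJ)/def2-TZVP gives -8.0 kcal/mol; the two values lie 0.1 kcal/mol apart, inside the margin.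

How often such an estimate holds was counted on some computed cases of the class; for further cases it may hold less often.

B3LYP-D3(BJ)/def2-TZVP puts this step's reaction energy too low: on the same geometries ωB97M-V/def2-TZVP gives +1.5 kcal/mol.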